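Start with what is drawn, and look at what sits on the reacting atoms. In `CO[CH:3]=[C:4]=O` you find C3 carrying a methoxy group and one hydrogen, and C3 is doubly bonded to C4. C4 in turn is doubly bonded to the ketene oxygen. In `CC(C)(C)OC[CH:5]=[O:2]` you find C5 carrying one hydrogen and a tert-butoxymethyl group, and C5 is doubly bonded to O2. The whole step reads `CO[CH:3]=[C:4]=O.CC(C)(C)OC[CH:5]=[O:2]>>CO[C@H:3]1[C:4](=O)[O:2][C@H:5]1COC(C)(C)C`. As drawn, from left to right, this step is a [2+2] cycloaddition of a ketene with a carbonyl compound to a beta-lactone. Two bonds form, C3-C5 and C4-O2. C3-C4 drops to a single bond, and C5-O2 drops to a single bond. The product holds a four-membered ring.

What would you expect from these structures alone? The forecaster judged C4 to be the most electrophilic site in the system. It reasoned that O2 could reach C4 as a lone-pair donor. The forecaster expected O2 to start bonding to C4 while C3 and C5 were still apart. The forecaster concluded that C4-O2 would change before C3-C5. The forecaster pictured a path that would run in two stages through one saddle. The forecaster judged that the transition state would be central, with C4-O2 substantially formed and C3-C5 only beginning. The forecaster thought that this uncatalysed step would be slow to go. It reasoned that charge separation would raise the cost and that the methoxy group on C3 would help.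

Now walk along the path with me. Barriers are counted from the complex of the two partners; unless something else is named they are given in electronic energy, in the gas phase, at B3LYP-D3(BJ)/def2-SVP. Bond orders are Wiberg bond orders in the IAO basis.

Keep your eye on C3-C5 and C4-O2: 1% into the stretch of the path in which the bonds change, the electronic energy at B3LYP-D3(BJ)/def2-SVP in the gas phase stands at 9.5 kcal/mol above the complex of the two partners; C3-C5 is 2.61 Å long (bond order 0.06), C4-O2 is 2.39 Å long (0.06).

Where does the transition state lie? The transition state lies at 25% of the stretch of the path in which the bonds change. The blind forecast that the transition state would be central does not hold: the two forming bonds have made 25% of their change in bond order at the transition state, on average: by that measure (under 40% early, over 60% late) it is early; where it lies on the way, in per cent of the stretch, is another measure.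

How high is that saddle? The calculation gives a 17.0 kcal/mol barrier in electronic energy above the complex of the two partners at ωB97M-V/def2-TZVP//B3LYP-D3(BJ)/def2-SVP in the gas phase. On the path itself the climb comes out as a 14.8 kcal/mol barrier in electronic energy above the complex of the two partners at B3LYP-D3(BJ)/def2-SVP in the gas phase. The blind forecast of 27.0 kcal/mol for the barrier in electronic energy above the complex of the two partners at B3LYP-D3(BJ)/def2-SVP in the gas phase lies 12.2 kcal/mol over the calculated value.

Do the two forming bonds change together or one after the other? C3-C5 reaches half of its change at 43% of the stretch of the path in which the bonds change, and C4-O2 reaches half of its change at 36% of that stretch. The blind forecast that C4-O2 would change before C3-C5 along the path has the numbers leaning in its favour: they put C4-O2 ahead, though not by enough on every measure for a firm call. As for the shape of the path, the forecast that the path would run in two stages does not hold: along the path the bonds change in one stage.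

Look again at C3-C5 and C4-O2: 75% into the stretch of the path in which the bonds change, the electronic energy at B3LYP-D3(BJ)/def2-SVP in the gas phase stands at 12.4 kcal/mol below the complex of the two partners; C3-C5 is 1.73 Å long (bond order 0.81), C4-O2 is 1.41 Å long (0.93). At 75% of that stretch the path is not yet at its end: the energy there lies 20.1 kcal/mol above the minimum at the product end of the path. The calculation finds a reaction energy in electronic energy between the minima at the two ends of the path at B3LYP-D3(BJ)/def2-SVP in the gas phase that comes to -32.5 kcal/mol.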